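Which bonds have to be made and which broken in `[CH:2]#[N+:7][CH2-:8].C[C:1](C(F)(F)F)=[CH2:3]>>C[C@:1]1(C(F)(F)F)[CH2:8][N:7]=[CH:2][CH2:3]1`? As drawn, from left to right, this step is a 1,3-dipolar cycloaddition of a nitrile ylide to an alkene.

What are the two molecules? The nitrile ylide is a chain of three heavy atoms, C2, N7 and C8. C2 carries one hydrogen and a triple bond to N7, N7 carries the formal positive charge, and C8 is a methylene end with the formal negative charge. In the alkene, the double bond lies between C1 and C3. C3 is a methylene end, and C1 bears a methyl group and a trifluoromethyl group.

Which bonds change? Two bonds form and none breaks: C2-C3 joins the hydrogen-bearing end of the ylide to the methylene end of the alkene, and C8-C1 joins the methylene end of the ylide to the carbon with the two groups. C3-C1 drops to a single bond.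

What is the product? It is a five-membered ring of C1, C8, N7, C2 and C3, with a carbon-nitrogen double bond at N7 and no formal charge. C1 has four carbon neighbours and is a stereocentre.

A solvent model enters by single points alone, on the geometries optimised in the gas phase; barriers are heights above the separated molecules; one level serves throughout, B3LYP-D3(BJ)/def2-SVP, and the energies are electronic. For this step the calculation gives a barrier of 2.0 kcal/mol in the gas phase and of 3.7 kcal/mol in a conductor-like polarizable continuum model of acetonitrile: the change of medium shifts the barrier by +1.7 kcal/mol. With 166 steps of this class counted, the same change of medium shifts the barrier by +1.8 kcal/mol in the median, and by +0.8 kcal/mol to +2.7 kcal/mol in eight of ten; this step is one of the counted; it lies within that span. As for a further step of this class, add 1.8 kcal/mol to its barrier in the gas phase to estimate the one in the conductor-like model of acetonitrile; the margin on that is 1.0 kcal/mol, the span's greatest distance from the median; the margin takes up the spread of the shift: how near a continuum model comes to a real solvent is another matter; more than half of the median shift is margin here (1.0 kcal/mol of 1.8 kcal/mol): the direction carries to a further step, the size much less so. Worked through for this step, 2.0 kcal/mol plus 1.8 kcal/mol equals 3.8 kcal/mol; in the conductor-like model of acetonitrile the calculation finds 3.7 kcal/mol, so that 0.1 kcal/mol lies between the two, inside the margin; without the 1.8 kcal/mol of the rule the gap is 1.7 kcal/mol.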